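We begin with the bonds that have to be made and broken, and the drawing on the board holds them: `C[C+]([CH:9]=[CH2:1])[C:6](c1ccccc1)=[CH2:8]>>CC1=[C:6](c2ccccc2)[CH2:8][CH2:1][CH+:9]1`. C1-C8 is the new bond, and it joins the two ends of the chain. C1-C9 drops to a single bond. C6-C8 drops to a single bond as well.

Let us walk along the chain on the left. It runs from the methylene end C1 through C9 to the carbon that bears the methyl group, then on to C6, which bears the phenyl group, and out to the methylene end C8. The carbon with the methyl group holds the formal positive charge. On the right, the same five carbons make up a five-membered ring. The formal charge now stands on C9, and a double bond joins C6 to the carbon with the methyl group.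

The step drawn here, read from left to right, is a 4 pi electrocyclic ring closure of a pentadienyl cation.

So much for the drawing. How high is the climb from the left side to the saddle point? Is that one number, or does it depend on where we place the zero and on the method we use? And where does the step land once the ring has closed?

To put an energy on the board we fix our terms: what follows is electronic energy at ωB97M-V/def2-TZVP on geometries from B3LYP-D3(BJ)/def2-SVP in the gas phase wherever nothing else is named, with each barrier counted from the reactant at its lowest located minimum. For our step, the calculation gives a barrier of 3.8 kcal/mol in electronic energy above the reactant at its lowest located minimum at ωB97M-V/def2-TZVP//B3LYP-D3(BJ)/def2-SVP in the gas phase.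

From where, though, do we count? The path itself begins at a minimum at its reactant end, and that is a starting point of its own. Counted from that end of the path, the climb comes out as a barrier of 3.8 kcal/mol in electronic energy above the minimum at the reactant end of the path at ωB97M-V/def2-TZVP//B3LYP-D3(BJ)/def2-SVP in the gas phase.

Now we hold the structures still and ask what the method does to the number. In the calculation, keeping the structures of the saddle point and of the minima on both sides as B3LYP-D3(BJ)/def2-SVP gave them, the barrier in electronic energy above the reactant at its lowest located minimum in the gas phase is 3.4 kcal/mol at B3LYP-D3(BJ)/def2-SVP, 3.0 kcal/mol at B3LYP-D3(BJ)/6-31G(d), 4.6 kcal/mol at M06-2X/6-311+G(d,p), 4.6 kcal/mol at ωB97X-D/6-311+G(d,p) and 3.8 kcal/mol at ωB97M-V/def2-TZVP.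

Three of these can also go on the board as a shift from the method that made the geometries. We take them in turn, beginning here: set against B3LYP-D3(BJ)/def2-SVP, B3LYP-D3(BJ)/6-31G(d)//B3LYP-D3(BJ)/def2-SVP moves the barrier, counted from the reactant at its lowest located minimum, by 0.4 kcal/mol, which counts as about the same, both in electronic energy in the gas phase. Next on the board, set against B3LYP-D3(BJ)/def2-SVP, M06-2X/6-311+G(d,p)//B3LYP-D3(BJ)/def2-SVP raises the barrier, counted from the reactant at its lowest located minimum, by 1.2 kcal/mol, both in electronic energy in the gas phase. Beside that we write the last entry: set against B3LYP-D3(BJ)/def2-SVP, ωB97X-D/6-311+G(d,p)//B3LYP-D3(BJ)/def2-SVP raises the barrier, counted from the reactant at its lowest located minimum, by 1.2 kcal/mol, both in electronic energy in the gas phase.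

Where does the step lead, then?

The step has a reaction energy of -35.1 kcal/mol in electronic energy between the minima at the two ends of the path at ωB97M-V/def2-TZVP//B3LYP-D3(BJ)/def2-SVP in the gas phase.

The path shows a reaction energy of -35.1 kcal/mol in electronic energy between the minima at the two ends of the path at B3LYP-D3(BJ)/def2-SVP in the gas phase.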